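The forecaster could see the two structures and the bonds that change. It could see no energy, no distance and no charge from the calculation. The reaction as drawn is `COC(=O)[N-:6][N+:9](C)=[CH2:1].FC[C:2]#[CH:7]>>COC(=O)[N:6]1[N:9](C)[CH2:1][CH:7]=[C:2]1CF`. The step drawn here, read from left to right, is a 1,3-dipolar cycloaddition of an azomethine imine to an alkyne. Partner A is `[CH2:1]=[N+:9](C)[N-:6]C(=O)OC`, which bears C1, N6 and N9, and partner B is `[CH:7]#[C:2]CF`, which bears C2 and C7.

In partner A, N9 carries a methyl group and a formal positive charge and is doubly bonded to C1. Next to it stands N6, with a formal negative charge and a methoxycarbonyl group. In partner B, C2 bears the fluoromethyl group and C7 is the terminal carbon of the triple bond. C1-C7 and N6-C2 are the two bonds that form. The drawn product is a five-membered ring with two adjacent nitrogen atoms and one carbon-carbon double bond.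

The forecaster reasoned that C1 should be the electrophilic end of partner A since it is attached to the cationic N9. The forecaster reasoned that N6 should be the nucleophilic end, and it thought that conjugation with the carbonyl group should damp that nucleophilicity. It reasoned that the fluoromethyl group should pull electron density from C2. C7 should then be the richer site and the natural partner for attack by C1. The forecaster expected C1-C7 to be the shorter of the two forming bonds at the transition state, and it guessed a separate length for each. It reasoned that partner A should be a reactive species and that the ring closure should release a great deal of energy. The transition state should therefore lie early, with both forming bonds still long. The forecaster judged the terminal alkyne to be unactivated, and it expected the carbamate unit to stabilise partner A. It thought that the fluoromethyl group should help only weakly. From these features it guessed a barrier in enthalpy.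

The energies come next. Unless something else is named, barriers are counted from the separated molecules and given in enthalpy, in the gas phase, at ωB97M-V/def2-TZVP//B3LYP-D3(BJ)/def2-SVP. The step as a whole carries a -66.3 kcal/mol reaction energy in enthalpy between the separate, relaxed molecules of the two sides at ωB97M-V/def2-TZVP//B3LYP-D3(BJ)/def2-SVP in the gas phase. For the climb to the saddle point, level after level on the same structures (the saddle point and the minima on both sides, from B3LYP-D3(BJ)/def2-SVP), the barrier in enthalpy above the separated molecules in the gas phase reads 3.5 kcal/mol at B3LYP-D3(BJ)/def2-TZVP, 3.7 kcal/mol at ωB97X-D/6-311+G(d,p) and 4.3 kcal/mol at ωB97M-V/def2-TZVP. The blind forecast of 17.0 kcal/mol for the barrier in enthalpy above the separated molecules at ωB97M-V/def2-TZVP//B3LYP-D3(BJ)/def2-SVP in the gas phase turned out 12.7 kcal/mol too high.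

Deforming the two molecules into their saddle-point shapes costs energy: the electronic distortion energy of partner A at B3LYP-D3(BJ)/def2-SVP in the gas phase, 7.9 kcal/mol, and that of partner B, 7.6 kcal/mol, are about the same. Against this stands an electronic interaction energy of -17.1 kcal/mol between the two distorted partners at the transition state at B3LYP-D3(BJ)/def2-SVP in the gas phase.

The geometry of the saddle point speaks to the forming bonds. The optimised structure has a C1-C7 distance of 2.20 Å at the transition state. The forecast of 2.15 Å for C1-C7 turned out 0.05 Å too short, which counts as a hit. Turning to N6, the same structure has an N6-C2 distance of 2.37 Å. The forecast of 2.55 Å for N6-C2 turned out 0.18 Å too long. The product end of the path carries a C1-C7 distance of 1.51 Å at the product end of the path and an N6-C2 distance of 1.42 Å.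

The charges are IAO charges and the bond orders are of Wiberg's kind, in the IAO basis, at B3LYP-D3(BJ)/def2-SVP. The calculation places C1-C7 with a bond order of 0.32 at the transition state and N6-C2 with a bond order of 0.21. The former double bond of partner A and the former triple bond of partner B appear as C1-N9 with a bond order of 1.43 and C7-C2 with a bond order of 2.55. Measured along the whole path, C1-C7 stands at 30% of its change in bond order, and N6-C2 stands at 19% of its change in bond order. On average the two forming bonds stand at 24% of their change in bond order. The blind forecast that the transition state would be early holds: this is an early transition state.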